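`C[Si](C)(C)O[C:4](=[CH2:9])[O:7][CH2:6]/[CH:5]=[CH:1]/Cl`

Take the ring of six reacting atoms at the saddle point of this step, a boat, and walk around it: C9, C4, O7, C6, C5, C1, and back to C9. Here is the step as drawn: `C[Si](C)(C)O[C:4](=[CH2:9])[O:7][CH2:6]/[CH:5]=[CH:1]/Cl>>C[Si](C)(C)O[C:4]([CH2:9][C@H:1](Cl)[CH:5]=[CH2:6])=[O:7]`. Where do those six atoms sit in the reactant? Look at `[CH2:9]=[C:4]([O:7][CH2:6]/[CH:5]=[CH:1]/Cl)O[Si](C)(C)C` and you see an open chain. C9 is the methylene end of a carbon-carbon double bond, and C4, the other carbon of that bond, carries two oxygens: the one with the trimethylsilyl group, and O7. O7 is bonded to the methylene carbon C6, C6 is bonded to C5, and C5 is double-bonded to C1, which bears the chlorine. So the two ends of your chain, C9 and C1, are both alkene carbons, and O7-C6 is the single bond in the middle.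

What must happen to reach `[CH2:6]=[CH:5][C@@H:1](Cl)[CH2:9][C:4](=[O:7])O[Si](C)(C)C`? Compare the connections. C9 is now bonded to C1, so C9-C1 forms. O7 has lost C6, so O7-C6 breaks. That makes one bond formed and one broken, and four others change order. C4-O7 rises to a double bond, which turns C4 into the carbonyl carbon of a silyl ester. C9-C4 drops to a single bond. At the other end, C6-C5 rises to a double bond and C5-C1 drops to a single bond, which leaves a terminal vinyl group on C1.

What stays put? The chlorine is still on C1, and the silyl group is still on its oxygen. C1 carried one hydrogen, the chlorine and a double bond to C5; in the product it carries hydrogen, chlorine, C5 and C9, four different groups, and the product is drawn with that centre in one configuration.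

Energies are electronic, at B3LYP-D3(BJ)/def2-SVP; the barrier is counted from the minimum at the reactant end of the path; each number in a solvent rests on single points at the gas-phase geometries and is set against the gas phase; 0.5 kcal/mol or less counts as about the same. The calculation finds a barrier of 21.3 kcal/mol in the gas phase for this step. With the conductor-like model, acetonitrile lowers the barrier by 0.3 kcal/mol; toluene lowers it by 0.2 kcal/mol: both count as about the same as in the gas phase. With SMD, acetonitrile lowers the barrier by 0.2 kcal/mol; toluene lowers it by 0.3 kcal/mol: both count as about the same as in the gas phase. For each solvent the two continuum models, the conductor-like one and SMD, give barriers within 0.5 kcal/mol of each other. The charges are IAO charges. The labelled atoms are C1, C4, C5, C6, O7 and C9, the six atoms of the chain in the reactant as drawn; at them C9-C1 forms, O7-C6 breaks, C4-O7 rises to a double bond, C6-C5 rises to a double bond, C9-C4 drops to a single bond and C5-C1 drops to a single bond. The labelled atoms bear 0.12 e more charge, whatever its sign, at the transition state than at the reactant end of the path. In every 100 steps computed alike whose labelled atoms bear over 0.10 e more charge, signs aside, at the transition state, acetonitrile in the conductor-like model lowers the barrier in 64, raises it in 16 and leaves it about the same in 20: this step belongs to the 20 with about the same barrier; in SMD acetonitrile leaves this step's barrier about the same.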